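`O=C(c1ccc([N+](=O)[O-])cc1)[C@H]1C[C@H:5]2[CH:7]=[N:1][C@@H:3]1[N:4]=[N:8]2`

Look first at what sits on the carbons C3 and C5 of the left-hand structure as drawn. C3 carries N4 of an azo bridge and also N1 of an imine, and its remaining ring neighbour is the carbon that bears a nitrophenyl ketone. C5 carries N8, the other end of that bridge, and its ring neighbours are the imine carbon C7 and a methylene group. Now write the step out: `O=C(c1ccc([N+](=O)[O-])cc1)[C@H]1C[C@H:5]2[CH:7]=[N:1][C@@H:3]1[N:4]=[N:8]2>>O=C(c1ccc([N+](=O)[O-])cc1)[C@H]1C[CH:5]=[CH:7][N:1]=[CH:3]1.[N:8]#[N:4]`. The step drawn here, read from left to right, is a retro-Diels-Alder loss of dinitrogen from the bicyclic adduct of an azine and an alkene.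

Which bonds change? C5-N8 breaks and N4-C3 breaks, and N8 and N4 leave as dinitrogen. C5-C7 rises to a double bond, C3-N1 rises to a double bond, and N1-C7 drops to a single bond.

How high should the climb be? The forecaster reasoned that both carbon-nitrogen sigma bonds would be strong and that both would stretch considerably in one transition state. The forecaster expected relief from two features: donation from the lone pair of N1 should weaken N4-C3 at a carbon between two nitrogens, and the imine should already set up part of the emerging aza-diene. It judged that the ketone would add little.

And where should the step end? The forecaster expected energy to be released. It reasoned that a nitrogen-nitrogen triple bond would replace a double bond at the cost of two modest carbon-nitrogen sigma bonds. It thought that opening the bicycle and forming a conjugated diene-like system should add to that gain.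

Now you need numbers. Unless something else is named, an energy here is an electronic energy at ωB97M-V/def2-TZVP on geometries from B3LYP-D3(BJ)/def2-SVP in the gas phase, and a barrier is counted from the reactant at its lowest located minimum. The saddle point of this step carries an 11.5 kcal/mol barrier in electronic energy above the reactant at its lowest located minimum at ωB97M-V/def2-TZVP//B3LYP-D3(BJ)/def2-SVP in the gas phase. As for the climb, the blind forecast of 32.0 kcal/mol for the barrier in electronic energy above the reactant at its lowest located minimum at ωB97M-V/def2-TZVP//B3LYP-D3(BJ)/def2-SVP in the gas phase came out 20.5 kcal/mol too high.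

What do other levels give? Keeping the structures of the saddle point and of the minima on both sides as B3LYP-D3(BJ)/def2-SVP gave them, the barrier in electronic energy above the reactant at its lowest located minimum in the gas phase is 7.8 kcal/mol at B3LYP-D3(BJ)/def2-SVP, 7.3 kcal/mol at B3LYP/6-31G(d), 6.5 kcal/mol at B3LYP-D3(BJ)/def2-TZVP, 10.1 kcal/mol at M06-2X/def2-TZVP and 11.5 kcal/mol at ωB97M-V/def2-TZVP. Measure each against the level that built the geometries. Going from B3LYP-D3(BJ)/def2-SVP to B3LYP/6-31G(d)//B3LYP-D3(BJ)/def2-SVP, in electronic energy in the gas phase, moves the barrier, counted from the reactant at its lowest located minimum, by 0.5 kcal/mol, which counts as about the same. Then, going from B3LYP-D3(BJ)/def2-SVP to B3LYP-D3(BJ)/def2-TZVP//B3LYP-D3(BJ)/def2-SVP, in electronic energy in the gas phase, lowers the barrier, counted from the reactant at its lowest located minimum, by 1.3 kcal/mol. Finally, going from B3LYP-D3(BJ)/def2-SVP to M06-2X/def2-TZVP//B3LYP-D3(BJ)/def2-SVP, in electronic energy in the gas phase, raises the barrier, counted from the reactant at its lowest located minimum, by 2.3 kcal/mol.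

Where does the step lead? The calculation gives a reaction energy in electronic energy between the minima at the two ends of the path at ωB97M-V/def2-TZVP//B3LYP-D3(BJ)/def2-SVP in the gas phase that comes to -33.5 kcal/mol. Beside it stands a reaction energy in electronic energy between the minima at the two ends of the path at B3LYP-D3(BJ)/def2-SVP in the gas phase that comes to -31.6 kcal/mol. Next comes a reaction energy in electronic energy between the separate, relaxed molecules of the two sides at ωB97M-V/def2-TZVP//B3LYP-D3(BJ)/def2-SVP in the gas phase that comes to -31.9 kcal/mol. The blind forecast of -45.0 kcal/mol for the reaction energy in electronic energy between the separate, relaxed molecules of the two sides at ωB97M-V/def2-TZVP//B3LYP-D3(BJ)/def2-SVP in the gas phase came out 13.1 kcal/mol too low.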